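`[CH:3]#[N+:7][CH2-:9].N#CC[CH:6]=[CH2:1]>>N#CC[C@H:6]1[CH:3]=[N:7][CH2:9][CH2:1]1`

`[CH:3]#[N+:7][CH2-:9].COC(=O)[CH:6]=[CH2:1]>>COC(=O)[C@@H:6]1[CH:3]=[N:7][CH2:9][CH2:1]1`

Taken from left to right as drawn, each of the two reactions is a 1,3-dipolar cycloaddition of a nitrile ylide to an alkene.

One group is exchanged between the two reactions: a cyanomethyl group on C6 in the cyanomethyl member, a methoxycarbonyl group on C6 in the methoxycarbonyl member. On the left-hand side of each reaction stand two molecules: the nitrile ylide, with C3, N7 and C9 in a chain, a positive formal charge on N7 and a negative one on C9, and an alkene with the double bond C6-C1. On the right-hand side stands one molecule with a five-membered ring. That ring is closed by the new bonds C3-C6 and C9-C1, which are absent from the left-hand side of both members. C6-C1 drops to a single bond, the carbon-nitrogen triple bond of the ylide becomes a double bond in the ring, and the two formal charges are gone. The changed group stands on C6 on both sides, directly on an atom whose bonds change: on an alkene carbon at the left, on a ring carbon at the right.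

What is compared throughout is the electronic reaction energy in the gas phase; the structures of reactants and products were optimised once, at B3LYP-D3(BJ)/def2-SVP, and both levels use them; for both members the reaction energy is taken between the separate, relaxed molecules of the two sides, right-hand side less left-hand side; which member has the lower, that is the more negative, reaction energy is said only for differences above 1.0 kcal/mol.

Taken at B3LYP/def2-SVP, the reaction energy is -65.4 kcal/mol in the cyanomethyl member's case and -64.3 kcal/mol in the methoxycarbonyl member's; the two differ by 1.1 kcal/mol, with the cyanomethyl member the lower.

The reaction energies at B3LYP-D3(BJ)/def2-SVP are -70.5 kcal/mol (the cyanomethyl member) and -69.6 kcal/mol (the methoxycarbonyl member); with a difference of 0.9 kcal/mol no lower member is named.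

The difference, the methoxycarbonyl member's reaction energy less the cyanomethyl member's, is what a formal exchange would cost or give: the methoxycarbonyl member's reaction forwards together with the cyanomethyl member's backwards.

The shifts from B3LYP/def2-SVP to B3LYP-D3(BJ)/def2-SVP are -5.1 kcal/mol (the cyanomethyl member) and -5.3 kcal/mol (the methoxycarbonyl member); the difference was +1.1 kcal/mol and becomes +0.9 kcal/mol: a change of 0.2 kcal/mol.

For this class the count runs over 328 pairs, which draw on 315 reactions: 0.7 kcal/mol is the median size of a difference's change, 7.4 kcal/mol that of a reaction energy's shift; in eight pairs out of ten the change is 1.3 kcal/mol or less; a lower member is named at B3LYP/def2-SVP in 192 pairs; at B3LYP-D3(BJ)/def2-SVP that member stays lower in 170, gives way in 2, and the call is too close in 20; the pairs counted for the class include this pair.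

On a further pair from this class, estimate the difference at B3LYP-D3(BJ)/def2-SVP by the one at B3LYP/def2-SVP; eight times out of ten the two lie within 1.3 kcal/mol; of the 192 ranked pairs the ranking survives in 170; one reaction energy alone shifts by 7.4 kcal/mol in the median, at least double the 0.7 kcal/mol of a difference; the counts compare one setting with the other and give no verdict on either level.

The rule, applied to this pair, misses by 0.2 kcal/mol, within the 1.3 kcal/mol allowed; the ranking that can be given at B3LYP/def2-SVP, with the cyanomethyl member lower, is too close to call at B3LYP-D3(BJ)/def2-SVP.

How often such an estimate holds was counted on some computed cases of the class; for further cases it may hold less often.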